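On the left of `C[NH:8][NH:7][C:6](C)(O)[CH3:9]>>C/[N:8]=[NH+:7]\[C-:6](C)O.[CH4:9]`, a hydroxyl group and two methyl groups sit on C6, next to N7, while a methyl group and the hydrogen H8 sit on N8. A carbon-hydrogen bond forms, a carbon-carbon bond breaks, a hydrogen-nitrogen bond breaks and a nitrogen-nitrogen single bond becomes a double bond: this pattern the step shares with the other members of its class, steps that start from one molecule, all from a public data set, all recomputed at one level. Of a structure only the changing bonds, and which of them have an atom in common, decide on membership; 10 non-hydrogen atoms is the largest member's size.

The reactant, `C[NH:8][NH:7][C:6](C)([CH3:9])O`, is one neutral open chain with no formal charge on any atom. N7 links C6 to N8 and bears one hydrogen of its own. C6 bears no hydrogen at all, and of its two methyl groups, the one with the label C9 is the one that reacts. N8, which bears H8, and C9 start three bonds apart, along the path N8, N7, C6, C9.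

C6-C9 breaks, so C6 gives up that methyl group. N8-H8 breaks, so N8 gives up its hydrogen. C9-H8 forms, so the methyl group and the hydrogen depart as one small molecule, methane, `C`.

The other product, `C/[N:8]=[NH+:7]\[C-:6](C)O`, is new in two respects. A double bond now joins N8 and N7, and N8 bears a methyl group beside it. The molecule also has two formal charges on neighbouring atoms: plus on N7, which bears a hydrogen, and minus on C6, which bears a methyl group and a hydroxyl group. These two charges cancel, so this product is neutral overall, as the reactant is.

Measured from the minimum at the reactant end of the path, the two barriers share one level, B3LYP-D3(BJ)/def2-SVP, which also gave geometries and harmonic frequencies; the gas counts as ideal, 1 atm, 298.15 K; in this class one molecule passes through the saddle point. The Gibbs free energy of activation is the electronic barrier plus the changes in zero-point energy and thermal enthalpy, plus the entropy term, which is minus the temperature times the change in entropy. In electronic energy the barrier is 64.6 kcal/mol, in free energy 58.4 kcal/mol: this step's correction comes to -6.2 kcal/mol. A lone molecule gives up neither its translation nor much of its rotation on the way up, so the entropy term stays small: -0.8 kcal/mol. In the 51 steps counted for this class the median correction is -5.5 kcal/mol, four in five from -6.5 kcal/mol to -4.6 kcal/mol; this step's correction lies inside that range. On a further step of the class take 5.5 kcal/mol off the electronic barrier and keep a margin of 1.0 kcal/mol: that held in at least four of five counted steps. Checked on this step itself: 59.1 kcal/mol from the rule, 58.4 kcal/mol from the calculation, a distance of 0.7 kcal/mol, inside the margin. This step's electronic barrier is better taken from ωB97M-V/def2-TZVP, which on the same geometries gives 72.6 kcal/mol.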